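`FC(F)C[C@@:7]1(F)[N:1]=[N:2]1`

Let us begin at the ring carbon, C7. It carries one fluorine atom and a methylene group, and that methylene is bonded to a carbon bearing two fluorines and a hydrogen. The ring itself has three members: two nitrogens joined by a double bond, and one carbon. Here is the step as we draw it: `FC(F)C[C@@:7]1(F)[N:1]=[N:2]1>>FC(F)C[C:7]F.[N:1]#[N:2]`.

The step drawn here, read from left to right, is a loss of dinitrogen from a diazirine to a carbene.

Reading across the arrow, C7 keeps its fluorine and its chain, and the two nitrogens leave as a molecule of their own. C7-N1 breaks and C7-N2 breaks, and no new bond to C7 takes their place. N1-N2 is drawn double on the left and triple on the right.

The two carbon-nitrogen bonds are drawn alike, and that leaves us with several open questions. Do they stay alike on the way up? How far has each one come at the saddle point? Where does that point lie between the ring and the products? How high is it, and where does the step end?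

We start with distances. The optimised ring has a C7-N1 distance of 1.44 Å at the reactant end of the path and a C7-N2 distance of 1.44 Å. The saddle point has C7-N1 at 2.03 Å and C7-N2 at 1.72 Å at the transition state.

For how far each bond has changed we need bond orders, and charges are IAO charges and bond orders are Wiberg bond orders in the IAO basis, at B3LYP-D3(BJ)/def2-SVP. The saddle point carries a C7-N1 bond order of 0.54 at the transition state, a C7-N2 bond order of 0.68 and an N1-N2 bond order of 2.35. Measured against the whole change, C7-N1 stands at 45% of its change in bond order, and C7-N2 stands at 30% of its change in bond order. On average the two breaking bonds stand at 37% of their change in bond order. As for the position on the path, the saddle point is early, and the path has a single stage.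

What happens to the charge on the ring carbon as the ring opens? C7 carries 0.43 e on C7 at the reactant end of the path, and then 0.24 e on C7 at the transition state.

Now we come to the energies. Energies are given in electronic energy at ωB97M-V/def2-TZVP//B3LYP-D3(BJ)/def2-SVP in the gas phase and a barrier is counted from the minimum at the reactant end of the path, unless something else is named. How high is the saddle point above the ring? The climb comes out as a barrier that comes to 36.1 kcal/mol in electronic energy above the minimum at the reactant end of the path at ωB97M-V/def2-TZVP//B3LYP-D3(BJ)/def2-SVP in the gas phase. And where do the carbene and the departed dinitrogen end up? The step closes with a reaction energy that comes to 6.1 kcal/mol in electronic energy between the minima at the two ends of the path at ωB97M-V/def2-TZVP//B3LYP-D3(BJ)/def2-SVP in the gas phase.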